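`[CH:2]#[N+:4][NH-:1].CC(=O)N(C)[C:8](C)=[CH2:6]`

Two bonds have to be made here: C2-C8 forms and N1-C6 forms. No bond is broken outright. The three-atom partner is `[CH:2]#[N+:4][NH-:1]`, in which C2 carries one hydrogen and is drawn with a triple bond to N4, while N4 bears a formal positive charge and N1 a formal negative one. The other partner is `CC(=O)N(C)[C:8](C)=[CH2:6]`, an alkene whose inner carbon C8 carries a methyl group and the amide nitrogen, and whose outer carbon C6 is a plain methylene end.

What does the product look like? It is `CC(=O)N(C)[C@:8]1(C)[CH:2]=[N:4][NH:1][CH2:6]1`. C2, N4, N1, C6 and C8 now sit in a ring of five atoms. In the drawing C2-N4 drops to a double bond and C8-C6 drops to a single bond. C8 ends up with four different neighbours and is a stereocentre.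

Which questions are open? Where on the path does the transition state lie? How high is it? And how do the two new bonds stand relative to each other as the ring closes? The reacting atoms form a ring of five atoms at the transition state, which the drawing already demands, but the drawing gives no distances.

Two conventions are needed for the walk along the path. For the energies, energies are given in electronic energy at B3LYP-D3(BJ)/def2-SVP in the gas phase, unless something else is named, and a barrier is counted from the complex of the two partners. For the bonds, by bond order is meant the Wiberg bond order in the IAO basis.

Where do the two pairs of atoms stand near the reactant end? The things to look at are the gap from C2 to C8 and the gap from N1 to C6: at 1% of the stretch of the path in which the bonds change the electronic energy at B3LYP-D3(BJ)/def2-SVP in the gas phase is 9.3 kcal/mol above the complex of the two partners, with C2-C8 at 2.74 Å (bond order 0.05), N1-C6 at 2.62 Å (0.06).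

Where is the top? In the calculation the transition state comes at 37% of the stretch of the path in which the bonds change. As for its character, judged by how far the bond changes have come, the transition state is early.

How high is that top? The path's own level yields a barrier in electronic energy above the complex of the two partners at B3LYP-D3(BJ)/def2-SVP in the gas phase that comes to 15.6 kcal/mol. A single-point energy on the same geometry yields a barrier in electronic energy above the complex of the two partners at ωB97M-V/def2-TZVP//B3LYP-D3(BJ)/def2-SVP in the gas phase that comes to 16.9 kcal/mol.

How do the two new bonds compare at the top? By the computed bond orders, N1-C6 and C2-C8 are about equally far along at the transition state.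

Is there any pause on the way, any sign of an intermediate? The computed profile says that along the path the bonds change in one stage.

What remains is the far side of the top, toward the ring. The same two distances and their bond orders are the things to watch there, along with the sign of the energy: at 74% of the stretch of the path in which the bonds change the electronic energy at B3LYP-D3(BJ)/def2-SVP in the gas phase is 4.8 kcal/mol below the complex of the two partners, with C2-C8 at 1.91 Å (bond order 0.75), N1-C6 at 1.92 Å (0.75).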